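Shown `c1c(ccc(c1)/[N:7]=[CH:11]/c1coc2cc(c(OC)cc21)C)F.O=[C:6]([OH:4])[C@@H]1CCC[N:5]1[C:3]1CCOC[CH:1]=1>>c1c2occ([C@@H:11]([NH:7]c3ccc(F)cc3)[C@H:1]3/[C:3](CCOC3)=[N+:5]3\CCC[C@H]3[C:6]([O-:4])=O)c2cc(c1C)OC`, the forecaster thought of the carboxylic acid on the proline ring as an internal proton shuttle. As drawn, the step is an addition of a proline enamine to an imine. In the substrate, C11 is doubly bonded to N7, and N7 bears a fluorophenyl ring. In the pyranone proline enamine, C1 is doubly bonded to C3, C3 bears N5 of the proline ring, and H4 sits on O4 of the acid. Two bonds form, C11-C1 and N7-H4, and one breaks, H4-O4. In the product, C11-N7 and C3-C1 have dropped to single bonds, and N5 is doubly bonded to C3 and carries a formal positive charge, while O4 carries a formal negative charge.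

The forecaster expected C1 to attack C11 with H4 moving from O4 to N7 in one compact cyclic arrangement. The acid should hold the two partners closely through N7, so little entropy should be lost on reaching the transition state. The imine should gain activation from protonation as the new bond forms. The furan-type ring should donate into C11 and should reduce its electrophilicity somewhat. The fluorophenyl group should leave N7 only moderately basic. In the gas phase, charge separation should be poorly rewarded. The forecaster reasoned that the carboxylate and iminium would stay close and that their proximity would stabilize the developing charges. The forecaster inferred its barrier from this balance. The forecaster judged that an activated imine and a strong enamine nucleophile would give a somewhat early carbon-carbon transition state. C11-C1 should be fairly long but well engaged. The forecaster expected H4 to be substantially in flight because N7 should be more basic than the carboxylate oxygen once C11 came under attack. H4-O4 should be clearly stretched, and the proton should stop short of full transfer to N7.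

Behind both geometries and energies stands the neural network potential OrbMol v2. For the energies, gas-phase free energy (1 atm, 298 K, low modes treated after Grimme) is meant, counted from the complex of both partners. The calculation returns a 19.6 kcal/mol barrier. The blind guess of 13.0 kcal/mol for the barrier lies 6.6 kcal/mol under the calculated value. For the step as a whole there is a reaction energy of 5.9 kcal/mol, from start to end of the path. A single arrangement and conformer of the partners was followed, and a lower one is not ruled out.

The computed saddle point shows C11-C1 of length 1.58 Å at the end of the path set beside C11-C1 of length 2.21 Å at the transition state. The guess of 2.10 Å for C11-C1 is 0.11 Å shorter than the calculated value. The bond orders are Wiberg's, taken from GFN2-xTB. Around the new bond, the saddle point shows a bond order of 0.33 for C11-C1 in the transition state, a bond order of 1.37 for C3-C1 and a bond order of 1.36 for N5-C3. At the imine and the acid, the same structure has a bond order of 1.33 for C11-N7 and a bond order of 1.43 for O4-C6. For the proton, the computed values include a bond order of 0.80 for N7-H4 and a bond order of 0.09 for H4-O4. On N7, the product has an N7-H4 length of 1.02 Å at the product end, and the saddle point has N7-H4 at 1.05 Å in the transition structure. On O4, the reactant has H4-O4 measuring 0.98 Å at the path's reactant end, and the saddle point has H4-O4 at 1.65 Å in the transition state. The guess of 1.20 Å for H4-O4 is 0.45 Å shorter than the calculated value. The potential was trained to match ωB97M-V/def2-TZVPD. To agree with DFT on like steps, the energy of the saddle point was lowered by three tenths of a kcal/mol.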